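Notes to self, starting from the drawing: `CO[C:8](=[O:5])[N-:2][N+:3]#[C:4]c1ccc(C#N)cc1>>CO[c:8]1[o:5][c:4](-c2ccc(C#N)cc2)[n:3][n:2]1`. N2 bears a methoxycarbonyl group: C8 is the carbonyl carbon, with O5 double-bonded to it and a methoxy group on it. N2 carries the formal negative charge and is bonded to N3, which carries the formal positive charge. N3 is triply bonded to C4. C4 bears a benzene ring, and a cyano group stands on the ring carbon opposite the one joined to C4. The reactant is one open-chain molecule, neutral overall, with its two formal charges on neighbouring nitrogens. There is one molecule here and no partner. The single new bond is C4-O5: the carbonyl oxygen closes onto C4, and no bond breaks. In the same step C8-O5 drops to a single bond, N2-C8 rises to a double bond and C4-N3 drops to a double bond. N2 and N3 lose their formal charges. The product is a neutral molecule with one new ring of five atoms. O5 now bears both C4 and C8.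

A card (the numbers of one class's reactions, counted together) of this reaction's class rests on 31 reactions that we have computed ourselves; each is, as drawn, a ring closure of an N-acyl nitrile imine to a 1,3,4-oxadiazole; without exception they start from a nitrile imine with a methoxycarbonyl group on the end nitrogen and a carbon group on the nitrile carbon. Electronic energies throughout, at ωB97M-V/def2-TZVP//B3LYP-D3(BJ)/def2-SVP in the gas phase; barriers are measured from the minimum at the reactant end of the path. The card's barriers: median 7.0 kcal/mol; eight in ten from 6.4 kcal/mol to 7.9 kcal/mol. The card checks itself: one member is left out and estimated by the median of the rest, and so each in turn; the mean miss is 0.6 kcal/mol, and for 90% of the members the estimate comes within two kcal/mol. Made without this reaction, the estimate is 7.0 kcal/mol. Computed for this reaction itself, the barrier is 6.8 kcal/mol. Held against the range that eight in ten of the card's barriers fill, this barrier lies inside it. Estimate and calculation lie 0.2 kcal/mol apart, the estimate too high; on the mean the card errs by 0.6 kcal/mol, so this miss is the smaller. At the saddle point, C4-O5: between 2.17 Å and 2.24 Å in eight of ten of the card's reactions, 2.23 Å by the card's estimate, 2.24 Å in the calculation.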